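Start with what the forecaster could see, and what it could not. It had the structures, the bonds that change, the level, the medium and the question, and it had no number from the calculation. You get the same view now: `C=C[N:4]=[CH2:7].C=[C:2](C)[C:5]#N>>C=C[N:4]([CH2:7][C:5]#N)[C:2](=C)C`. Partner A is `C=[C:2](C)[C:5]#N`, which bears C2 and C5, and partner B is `C=C[N:4]=[CH2:7]`, which bears N4 and C7.

Read the drawing with me. Partner A carries a methyl group and a cyano group on the alkene carbon C2. Partner B is an imine with a vinyl group on N4 and a methylene end at C7. What has to happen? C2-N4 forms, C5-C7 forms, C2-C5 breaks, and C7-N4 drops to a single bond. The cyano group thus moves from C2 to C7, while the alkene of partner A stays as drawn. The atoms N4, C2, C5 and C7 make up a ring of four atoms in the transition state.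

How costly should that be? The forecaster reasoned that a four-centre transfer would be expensive. It thought the migrating group would be partly bonded to two carbons at once, and it thought the orbitals would overlap poorly in so small a ring. The forecaster judged the cyano group a good migrating group for this motion. It expected the triple bond to help spread charge during the stretch of C2-C5. It also expected the lone pair of N4 to be reasonably nucleophilic toward C2. The forecaster reasoned that these two features would keep the barrier under that of a pure hydrocarbon metathesis. It still expected a costly step.

And the shape? The forecaster reasoned that trading a carbon-nitrogen pi bond for a carbon-nitrogen sigma bond should run mildly downhill, and it concluded that the transition state should be central. The forecaster expected the breaking C2-C5 to be stretched, and it expected the forming C2-N4 to come out at a similar length.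

Now to the calculation. Is there a real saddle point to talk about? The computed path has one, with a single imaginary frequency of 318i cm-1. What moves in that mode? C2-C5 makes up 99% of the stretching of the three forming and breaking bonds in the imaginary mode, and C2-N4 makes up 0% of the stretching of the three forming and breaking bonds in the imaginary mode.

How high is the climb? A word on how it is counted: barriers are counted from the separated molecules; unless something else is named they are given in electronic energy, in the gas phase, at M06-2X/def2-TZVP//B3LYP-D3(BJ)/def2-SVP. The calculation arrives at a barrier of 60.8 kcal/mol in electronic energy above the separated molecules at M06-2X/def2-TZVP//B3LYP-D3(BJ)/def2-SVP in the gas phase. The blind forecast of 42.0 kcal/mol for the barrier in electronic energy above the separated molecules at M06-2X/def2-TZVP//B3LYP-D3(BJ)/def2-SVP in the gas phase lies 18.8 kcal/mol under the calculated value.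

Now the ring, bond by bond. For the bond that breaks, the computed path has C2-C5 measuring 1.44 Å at the reactant end of the path and C2-C5 measuring 2.02 Å at the transition state. The forecast of 2.05 Å for C2-C5 is 0.03 Å longer than the calculated value and counts as a hit. On the nitrogen side there is C2-N4 measuring 1.41 Å at the product end of the path and C2-N4 measuring 1.48 Å at the transition state. The forecast of 1.95 Å for C2-N4 is 0.47 Å longer than the calculated value. And the new bond to the cyano carbon? Here you find C5-C7 measuring 1.48 Å at the product end of the path and C5-C7 measuring 2.76 Å at the transition state.

Which pair of frontier orbitals lies closer? The gap from the HOMO of partner B to the LUMO of partner A at B3LYP-D3(BJ)/def2-SVP, 5.1 eV, is smaller than the gap from the HOMO of partner A to the LUMO of partner B at B3LYP-D3(BJ)/def2-SVP, 6.7 eV. To go further you need a yardstick: by bond order is meant the Wiberg bond order in the IAO basis, by charge the IAO charge, at B3LYP-D3(BJ)/def2-SVP. How much charge has moved? Partner A has taken up 0.45 e of charge at the transition state.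

How far has each bond come? Across the ring the optimised structure carries a C2-N4 bond order of 0.91 at the transition state, a C2-C5 bond order of 0.44 and a C5-C7 bond order of 0.06. Between the imine atoms stands a C7-N4 bond order of 1.62. As percentages, C2-N4 has made 83% of its change in bond order. For the breaking bond, C2-C5 has made 59% of its change in bond order. At the cyano end, C5-C7 has made 5% of its change in bond order. The path runs in two stages through a single transition state, with no minimum between them. On average the three forming and breaking bonds stand at 49% of their change in bond order at the transition state. The blind forecast that the transition state would be central holds: this is a central transition state.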